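In `[H]/N=C(/C)[C:5](=[C:6]=C)[N:2]=[CH2:9]>>[H]/N=C(/C)[C:5]1=[N:2][CH2:9][C:6]1=C`, the reacting atom C5 carries a side group, a carbon with a methyl group and a double bond to a nitrogen that bears hydrogen, and its neighbours C6 and N2 begin an allene unit and a methylene imine unit. A class here gathers steps in which the same bonds change; in this step a carbon-carbon bond forms, a carbon-nitrogen single bond becomes a double bond, a carbon-carbon double bond becomes a single bond and a carbon-nitrogen double bond becomes a single bond; its fellow members are steps that start from one molecule, from a public data set, recomputed here. The class takes in which changing bonds share an atom and leaves out all else in a structure; in size the members go up to 10 non-hydrogen atoms. The reactant is a single open-chain molecule with two unsaturated arms on C5. One arm is the allene: C5 is double-bonded to C6, the central carbon, and C6 is double-bonded to a terminal methylene carbon. The other arm leaves C5 through a single bond to N2, and N2 is double-bonded to the methylene carbon C9. C5, C6 and N2 bear no hydrogen, and C9 bears two. The step links the end of the second arm to the central carbon of the first. The C9-C6 bond forms. C5-C6 drops to a single bond, C5-N2 rises to a double bond, and C9-N2 drops to a single bond. The product `[H]/N=C(/C)[C:5]1=[N:2][CH2:9][C:6]1=C` holds a new ring of four atoms: C5 now bears the side group and a ring double bond to N2, C9 is a ring methylene between N2 and C6, and C6 bears an exocyclic methylene group. Both barriers are electronic energies in the gas phase, counted from the minimum at the reactant end of the path, on geometries from B3LYP-D3(BJ)/def2-SVP. -1.7 kcal/mol: by so much this step's barrier moves from M06-2X/def2-TZVP, 32.1 kcal/mol, to ωB97M-V/def2-TZVP, 30.4 kcal/mol. Over 289 steps of the class, computed alike, that change has a median of -2.1 kcal/mol; its middle eight tenths run from -2.8 kcal/mol to -1.5 kcal/mol: this step lies inside that span. For a next step computed alike expect the barrier at ωB97M-V/def2-TZVP within 0.7 kcal/mol of its barrier at M06-2X/def2-TZVP plus the class's median: of the steps counted, eight of ten or more bear that out. Taken as it is, this step's barrier at M06-2X/def2-TZVP misses the one at ωB97M-V/def2-TZVP by 1.7 kcal/mol; with the median added it reads 30.0 kcal/mol and misses by 0.4 kcal/mol: within the allowance. This step belongs to the 289 steps counted.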